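The step `C/[C:8]([CH3:7])=[CH:1]/[CH-:6][N+:3]#[C:10]C1OCCO1>>C[C:8](=[CH2:7])/[CH:1]=[CH:6]\[N:3]=[CH:10]\C1OCCO1` asks for one bond to be made, H7-C10, and one to be broken, H7-C7. As drawn, from left to right, this step is a [1,6] shift of hydrogen from a methyl group, cis to the dipole on the far carbon of the vinyl group, to the nitrile carbon of a C-vinyl nitrile ylide, giving a 2-azatriene. The hydrogen H7 starts on C7, one of the two methyl groups on C8, and ends on C10, the nitrile carbon. C8 bears the second methyl group, which stays a methyl group in the product. C10 also bears the five-membered ring with its two oxygen atoms, and that ring is drawn alike on both sides. The chain between the two carbons runs C7, C8, C1, C6, N3, C10, which places six atoms in a row from the carbon that gives up H7 to the carbon that takes it. C1 and C6 each carry one hydrogen on both sides of the arrow, and H7 is the only hydrogen that moves. The formal negative charge stands on C6 and the formal positive charge on N3, and the drawn product carries neither. The drawing also rearranges the chain itself. C7-C8 rises to a double bond, C1-C6 rises to a double bond, C8-C1 drops to a single bond, and N3-C10 drops from a triple to a double bond.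

The structures leave open the height of the barrier and the position of the transition state. Unless something else is named, barriers are counted from the minimum at the reactant end of the path and given in electronic energy, in the gas phase, at B3LYP-D3(BJ)/def2-SVP. Bond orders are Wiberg bond orders in the IAO basis and charges are IAO charges. The path runs in one stage. Along that path the atoms to watch are H7 and the two carbons C7 and C10. 4% into the stretch of the path in which the bonds change, the electronic energy at B3LYP-D3(BJ)/def2-SVP in the gas phase stands at 4.5 kcal/mol above the minimum at the reactant end of the path; H7-C10 is 2.03 Å long (bond order 0.06), H7-C7 is 1.12 Å long (0.88).

Where on the path does the transition state lie? The transition state is reached at 59% of the stretch of the path in which the bonds change. And judged by the bonds, how far have they come there? Judged by how far the bond changes have come at the transition state, 45% on average (under 40% early, over 60% late), the transition state is central; the per cent of the stretch says where it lies on the way, which is another measure. How high does that transition state stand? The calculation finds an 11.6 kcal/mol barrier in electronic energy above the minimum at the reactant end of the path at B3LYP-D3(BJ)/def2-SVP in the gas phase. Beside it stands a 14.6 kcal/mol barrier in electronic energy above the minimum at the reactant end of the path at ωB97M-V/def2-TZVP//B3LYP-D3(BJ)/def2-SVP in the gas phase.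

On the other side of the transition state, H7 and the carbons C7 and C10 are again the atoms to read. 96% into the stretch of the path in which the bonds change, the electronic energy at B3LYP-D3(BJ)/def2-SVP in the gas phase stands at 1.1 kcal/mol below the minimum at the reactant end of the path; H7-C10 is 1.10 Å long (bond order 0.86), H7-C7 is 2.00 Å long (0.05). The path goes on beyond the point at 96% of that stretch: the energy there is still 15.3 kcal/mol above the minimum at the product end of the path. The step carries a -16.4 kcal/mol reaction energy in electronic energy between the minima at the two ends of the path at B3LYP-D3(BJ)/def2-SVP in the gas phase.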